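`CC(=O)[CH:3]=[N+:8]=[N-:6].NC(=O)[CH:2]=[CH2:4]`

An acetyl group sits on C3 of diazoacetone, `CC(=O)C=[N+]=[N-]`, and a carboxamide group sits on C2 of acrylamide, `C=CC(N)=O`. The step as drawn is `CC(=O)[CH:3]=[N+:8]=[N-:6].NC(=O)[CH:2]=[CH2:4]>>CC(=O)[C@H:3]1[N:8]=[N:6][CH2:4][C@H:2]1C(N)=O`. The step drawn here, read from left to right, is a 1,3-dipolar cycloaddition of a diazo compound to an alkene. C3 also carries one hydrogen and is doubly bonded to N8, which bears a formal positive charge; N6, at the end of the chain, bears a formal negative charge and has no other substituent. In acrylamide, C2 carries one hydrogen and is doubly bonded to C4, a methylene end with two hydrogens. The product, `CC(=O)[C@H:3]1[N:8]=[N:6][CH2:4][C@H:2]1C(N)=O`, is a five-membered ring of C3, N8, N6, C4 and C2 and holds no formal charges. Its new bonds are C3-C2, which joins the carbon bearing the acetyl group to the carbon bearing the carboxamide group, and N6-C4, which joins the end nitrogen to the methylene end. C3-N8 drops to a single bond, and C2-C4 drops to a single bond. No bond is lost outright in the drawing. In the ring, N8 and N6 are joined by a double bond. C3 and C2 are both stereocentres in the product, each with its configuration drawn. Electronic energies in the gas phase are used throughout; both levels are run on one set of geometries, from B3LYP-D3(BJ)/def2-SVP; by reaction energy is meant the difference between the separate, relaxed molecules of the two sides. For this step the calculation gives a reaction energy of -19.0 kcal/mol at B3LYP/def2-SVP and of -27.1 kcal/mol at B3LYP-D3(BJ)/def2-SVP; that is a shift of -8.1 kcal/mol. Among the 719 steps counted for this class, the median shift is -7.8 kcal/mol and eight of ten fall between -9.7 kcal/mol and -6.3 kcal/mol; this step is among those counted and lies inside that span. For a further step of this class, the class's rule gives its reaction energy at B3LYP-D3(BJ)/def2-SVP as the one at B3LYP/def2-SVP less 7.8 kcal/mol, give or take 1.9 kcal/mol (how far the span above reaches from its median); the margin tells how well the one level can stand in for the other in this class, not how accurate either is. Applied to this step, the rule turns -19.0 kcal/mol into -26.8 kcal/mol (less 7.8 kcal/mol), against -27.1 kcal/mol at B3LYP-D3(BJ)/def2-SVP, 0.3 kcal/mol away, inside the margin.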